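A: Begin with what the drawing holds: `C[C-:2]([CH:4]=[CH2:7])[N+:3]#[C:5]c1ccco1>>C[C:2]1=[CH:4][CH2:7][C:5](c2ccco2)=[N:3]1`. C2 bears the formal negative charge, a methyl group and the vinyl group made of C4 and C7. N3 bears the formal positive charge and is joined to C2 by a single bond and to C5 by a triple bond. C5 carries the furan ring.

B: So the two atoms to watch are C7, a methylene end, and C5. What must change between them and along the vinyl group?

A: C5-C7 forms. C4-C7 drops to a single bond, N3-C5 drops to a double bond, and C2-C4 rises to a double bond. The product as drawn holds a five-membered ring with one nitrogen in it. The methyl group stays on C2, and the furan ring stays on C5.

A: As drawn, from left to right, this step is a 1,5-electrocyclisation of a C-vinyl nitrile ylide.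

B: Then the open questions. How high is the climb to the saddle point? Is that one number or several? How far does it move when the method changes on the same geometries, and how far when a solvent model enters?

A: Fix the convention for the start. Unless the sentence names something else, read every energy as electronic energy at ωB97M-V/def2-TZVP on geometries from B3LYP-D3(BJ)/def2-SVP in the gas phase and every barrier as measured from the reactant at its lowest located minimum.

B: On that footing, what is the climb?

A: In the calculation, closing C5-C7 meets a 9.6 kcal/mol barrier above the reactant at its lowest located minimum, in electronic energy at ωB97M-V/def2-TZVP//B3LYP-D3(BJ)/def2-SVP in the gas phase.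

B: Keep the geometries and swap the method for the energy. What comes out?

A: On the geometries optimised at B3LYP-D3(BJ)/def2-SVP, the saddle point's and those of the minima on both sides, the barrier in electronic energy above the reactant at its lowest located minimum in the gas phase comes to 12.4 kcal/mol at B3LYP-D3(BJ)/def2-SVP, 12.2 kcal/mol at M06-2X/6-311+G(d,p), 11.1 kcal/mol at ωB97X-D/6-311+G(d,p) and 9.6 kcal/mol at ωB97M-V/def2-TZVP.

B: Set two of those against the method that made the geometries. How far does each one move the barrier?

A: With B3LYP-D3(BJ)/def2-SVP as the reference, M06-2X/6-311+G(d,p)//B3LYP-D3(BJ)/def2-SVP moves the barrier, counted from the reactant at its lowest located minimum, by no more than 0.2 kcal/mol, in electronic energy in the gas phase: the two values count as about the same. Next to that, with B3LYP-D3(BJ)/def2-SVP as the reference, ωB97X-D/6-311+G(d,p)//B3LYP-D3(BJ)/def2-SVP gives a barrier, counted from the reactant at its lowest located minimum, that is 1.3 kcal/mol lower, in electronic energy in the gas phase.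

B: Now the solvent models. What happens with the one solvent?

A: At B3LYP-D3(BJ)/def2-SVP, in electronic energy, a conductor-like polarizable continuum model of acetonitrile in place of the gas phase moves the barrier, counted from the reactant at its lowest located minimum, by 0.8 kcal/mol: the two values count as about the same. With its second model, at B3LYP-D3(BJ)/def2-SVP, in electronic energy, the SMD (solvation model based on density) continuum model of acetonitrile in place of the gas phase moves the barrier, counted from the reactant at its lowest located minimum, by 0.5 kcal/mol: the two values count as about the same.

B: And the other solvent?

A: At B3LYP-D3(BJ)/def2-SVP, in electronic energy, a conductor-like polarizable continuum model of toluene in place of the gas phase moves the barrier, counted from the reactant at its lowest located minimum, by 0.4 kcal/mol: the two values count as about the same. With its second model, at B3LYP-D3(BJ)/def2-SVP, in electronic energy, the SMD (solvation model based on density) continuum model of toluene in place of the gas phase moves the barrier, counted from the reactant at its lowest located minimum, by 0.4 kcal/mol: the two values count as about the same.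

B: Where does the step lead?

A: The step has a reaction energy of -49.7 kcal/mol between the minima at the two ends of the path, in electronic energy at ωB97M-V/def2-TZVP//B3LYP-D3(BJ)/def2-SVP in the gas phase. The ring closure shows a reaction energy of -41.5 kcal/mol between the minima at the two ends of the path, in electronic energy at B3LYP-D3(BJ)/def2-SVP in the gas phase.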